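The discussion starts at the reactant end of the path, with one bicyclic molecule, and the step runs as drawn: `C[C@]1(C=O)C[C@:6]2(C)[N:7]=[CH:8][C@H:2]1[N:3]=[N:1]2>>C[C@]1(C=O)C[C:6](C)=[N:7][CH:8]=[CH:2]1.[N:3]#[N:1]`. The step drawn here, read from left to right, is a retro-Diels-Alder loss of dinitrogen from the bicyclic adduct of an azine and an alkene.

In the reactant, C6 and C2 are the two bridgeheads, and three bridges of two atoms each join them. One bridge consists of N1 and N3, joined by a double bond, with N1 on C6 and N3 on C2. A second consists of N7 and C8, also joined by a double bond, with N7 on C6 and C8 on C2. The third consists of a methylene group on C6 and a quaternary carbon on C2. That quaternary carbon carries a methyl group and an aldehyde group, and C6 carries a methyl group of its own. Any two of the three bridges close a six-membered ring.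

Reading the two sides of the arrow against each other, C6-N1 and N3-C2 are lost, and these two are the only bonds that break. Nothing new is joined in the drawing: the remaining changes are changes of order between atoms already bonded. N1-N3 rises to a triple bond, and that pair leaves as dinitrogen. C6-N7 rises to a double bond, C2-C8 rises to a double bond, and C8-N7 drops to a single bond. What remains is `CC1=NC=C[C@@](C)(C=O)C1`, a single six-membered ring that keeps both methyl groups, the aldehyde group and the methylene group.

The drawing settles which bonds change and leaves the rest open. Where on the path does the transition state lie? How high does it stand? Do C6-N1 and N3-C2 change together, or one after the other?

For what comes next, the level is B3LYP-D3(BJ)/def2-SVP in the gas phase and the energies are given in electronic energy, unless something else is named; a barrier is counted from the minimum at the reactant end of the path. Further, by bond order is meant the Wiberg bond order in the IAO basis, by charge the IAO charge.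

In the calculation, the transition state comes at 25% of the stretch of the path in which the bonds change. Judged by how far the bond changes have come, the transition state is early. The bonds to read at the saddle point are the two that break, C6-N1 and N3-C2. 25% into the stretch of the path in which the bonds change, the electronic energy at B3LYP-D3(BJ)/def2-SVP in the gas phase stands at 6.9 kcal/mol above the minimum at the reactant end of the path; C6-N1 is 1.79 Å long (bond order 0.58), N3-C2 is 1.84 Å long (0.57). The climb to the saddle point is computed as a barrier in electronic energy above the minimum at the reactant end of the path at B3LYP-D3(BJ)/def2-SVP in the gas phase that comes to 6.9 kcal/mol. Beside it stands a barrier in electronic energy above the minimum at the reactant end of the path at ωB97M-V/def2-TZVP//B3LYP-D3(BJ)/def2-SVP in the gas phase that comes to 10.2 kcal/mol.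

Has one of the two breaking bonds come further than the other at the saddle point? At the transition state, N3-C2 and C6-N1 are about equally far along. What of the rest of the path? Along the path N3-C2 and C6-N1 change together. At what place does each of the two reach the midpoint of its change? C6-N1 is half changed at 34% of the stretch of the path in which the bonds change, and N3-C2 is half changed at 33% of that stretch.

The same two bonds, C6-N1 and N3-C2, are the ones to read again at the close of the stretch in which the bonds change. 100% into the stretch of the path in which the bonds change, the electronic energy at B3LYP-D3(BJ)/def2-SVP in the gas phase stands at 23.0 kcal/mol below the minimum at the reactant end of the path; C6-N1 is 2.49 Å long (bond order 0.05), N3-C2 is 2.55 Å long (0.05). The point at 100% of that stretch is not the path's end: its energy stands 14.3 kcal/mol above the minimum at the product end of the path. The calculation gives a reaction energy of -37.3 kcal/mol in electronic energy between the minima at the two ends of the path at B3LYP-D3(BJ)/def2-SVP in the gas phase.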